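`C[S@@:4](=O)[O:7][CH2:3][C:8]#[C:6]c1c(F)c(F)c(F)c(F)c1F`

One bond has to be made and one has to be broken: C6-S4 forms and C3-O7 breaks. The step as drawn runs `C[S@@:4](=O)[O:7][CH2:3][C:8]#[C:6]c1c(F)c(F)c(F)c(F)c1F>>C[S@@:4](=O)(=[O:7])[C:6](c1c(F)c(F)c(F)c(F)c1F)=[C:8]=[CH2:3]`. As drawn, from left to right, this step is a [2,3] rearrangement of a propargyl sulfinate to an allenyl sulfone.

Read from the left, S4 carries a methyl group, an oxygen drawn with a double bond, and O7. O7 links S4 to the methylene carbon C3, C3 is joined to C8, and C8 is joined by a triple bond to C6, which carries the pentafluorophenyl ring. Read from the right, S4 carries the same methyl group, two oxygens drawn with double bonds, one of them O7, and C6. The atoms C6, C8 and C3 now make up an allene, with the pentafluorophenyl ring still on C6 and C3 as its methylene end. The new bond joins S4 to C6, two bonds away from C3, the carbon that O7 leaves. The drawings also differ at C6-C8, triple on the left and double on the right, at C8-C3, single on the left and double on the right, and at O7-S4, single on the left and double on the right. At the transition state the reacting atoms S4, O7, C3, C8 and C6 form a ring of five atoms.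

What the drawings leave open is how high the path climbs, where its transition state lies and in which sequence the two bonds change. In what follows, energies are given in electronic energy at B3LYP-D3(BJ)/def2-SVP in the gas phase, unless something else is named, and a barrier is counted from the minimum at the reactant end of the path. Likewise, the bond orders are of Wiberg's kind, in the IAO basis.

On the climb, the atoms to look at are C6 and S4 on one side, C3 and O7 on the other: at 50% of the stretch of the path in which the bonds change the electronic energy at B3LYP-D3(BJ)/def2-SVP in the gas phase is 33.6 kcal/mol above the minimum at the reactant end of the path, with C6-S4 at 1.95 Å (bond order 0.59), C3-O7 at 1.59 Å (0.72). Where does the transition state lie? The transition state lies at 54% of the stretch of the path in which the bonds change. How high does it stand? The calculation gives a 33.7 kcal/mol barrier in electronic energy above the minimum at the reactant end of the path at B3LYP-D3(BJ)/def2-SVP in the gas phase. Beside it the calculation places a 27.2 kcal/mol barrier in electronic energy above the minimum at the reactant end of the path at ωB97M-V/def2-TZVP//B3LYP-D3(BJ)/def2-SVP in the gas phase. How far have the bond changes come there? Judged by how far the bond changes have come at the transition state, 61% on average (under 40% early, over 60% late), the transition state is late; the per cent of the stretch says where it lies on the way, which is another measure. Which of the two bonds has come further at that point? At the transition state, C6-S4 is further along than C3-O7. Do C6-S4 and C3-O7 change together or one after the other? Along the path C6-S4 changes before C3-O7. C6-S4 reaches half of its change at 33% of the stretch of the path in which the bonds change, and C3-O7 reaches half of its change at 61% of that stretch. The path runs in one stage.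

Next, C3 and O7 are the atoms to look at: at 99% of the stretch of the path in which the bonds change the electronic energy at B3LYP-D3(BJ)/def2-SVP in the gas phase is 15.5 kcal/mol above the minimum at the reactant end of the path, with C6-S4 at 1.91 Å (bond order 0.64), C3-O7 at 2.52 Å (0.04). At 99% of that stretch the path is not yet at its end: the energy there lies 13.4 kcal/mol above the minimum at the product end of the path. The calculation finds for the whole step a reaction energy in electronic energy between the minima at the two ends of the path at B3LYP-D3(BJ)/def2-SVP in the gas phase that comes to 2.1 kcal/mol. A basis as small as def2-SVP describes oxidised sulfur poorly. With the geometries unchanged, a better level, ωB97M-V/def2-TZVP, gives this step a reaction energy of -10.7 kcal/mol. In electronic energy the step is therefore downhill, not uphill.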